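On seeing the two structures, the forecaster thought of a ring closure in a single event. Partner A is `[N-:3]=[N+:7]=[N:4]c1ccc(Cl)cc1`, which bears N3, N4 and N7, and partner B is `C[C:1]#[C:6]Br`, which bears C1 and C6. As drawn, N4 carries the chlorophenyl ring and N3 is the free end of the chain of three nitrogens; C1 carries the methyl group and C6 carries the bromine. The bonds N4-C1 and N3-C6 form, and the product `Cc1c(Br)nnn1-c1ccc(Cl)cc1` has a five-membered ring as drawn.

What would somebody have to settle before naming a barrier? Where the saddle point lies along the way. The forecaster reasoned that two pi bonds are traded for two sigma bonds, and it reasoned that the reaction should therefore release much energy. From that it expected an early transition state with both new bonds still long.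

Which of the two contacts would be the shorter? The forecaster mistook N3 for the more nucleophilic end of partner A, which in an azide is the substituted nitrogen, here N4. It thought that the bromine polarises the triple bond, so that C6 should be the more electrophilic carbon. The forecaster concluded that N3-C6 would be the shorter contact. In line with its mistaken ranking, the forecaster pictured N4 as the less reactive nitrogen, and it expected the aryl ring and the methyl group to keep N4-C1 longer.

How high would the climb be? The forecaster assumed the usual height of an uncatalysed reaction of this kind. It expected the bromine and the polarised pairing to take a little off that height.

Now the calculation, and the geometry comes before any energy. How long is the contact at the aryl-bearing nitrogen? The optimised saddle point has N4-C1 at 2.29 Å at the transition state. On this distance, the forecast of 2.30 Å for N4-C1 is 0.01 Å longer than the calculated value and counts as a hit. And the contact at the brominated carbon? The same structure shows N3-C6 at 2.14 Å. The forecast of 2.15 Å for N3-C6 is 0.01 Å longer than the calculated value and counts as a hit. What each distance is heading for can be read at the other end, where the path arrives at N4-C1 at 1.37 Å at the product end of the path and N3-C6 at 1.35 Å.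

A length alone does not tell how much of a bond exists, and a measure is needed. For what follows, by bond order is meant the Wiberg bond order in the IAO basis, by charge the IAO charge, at B3LYP-D3(BJ)/def2-SVP. At the saddle point the calculation finds a bond order of 0.23 for N4-C1 at the transition state and a bond order of 0.30 for N3-C6. Set against the whole change, the two forming bonds have made 21% of their change in bond order on average. Regarding the place of the saddle point, the blind forecast that the transition state would be early holds: this is an early transition state.

What does it cost to bring the two molecules into this shape? Bending the chain of nitrogens takes an electronic distortion energy of partner A of 17.9 kcal/mol at B3LYP-D3(BJ)/def2-SVP in the gas phase. Deforming the alkyne takes an electronic distortion energy of partner B of 11.3 kcal/mol at B3LYP-D3(BJ)/def2-SVP in the gas phase. Against these stands an electronic interaction energy of -13.2 kcal/mol between the two distorted partners at the transition state at B3LYP-D3(BJ)/def2-SVP in the gas phase.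

The height itself remains, and it needs a convention: the level is ωB97M-V/def2-TZVP//B3LYP-D3(BJ)/def2-SVP in the gas phase and the energies are given in electronic energy, unless something else is named; a barrier is counted from the separated molecules. With the geometry method alone, the result is a 16.1 kcal/mol barrier in electronic energy above the separated molecules at B3LYP-D3(BJ)/def2-SVP in the gas phase. The other end of the reaction is given by a reaction energy in electronic energy between the separate, relaxed molecules of the two sides at ωB97M-V/def2-TZVP//B3LYP-D3(BJ)/def2-SVP in the gas phase that comes to -74.2 kcal/mol. The climb to the saddle point comes out as a 21.4 kcal/mol barrier in electronic energy above the separated molecules at ωB97M-V/def2-TZVP//B3LYP-D3(BJ)/def2-SVP in the gas phase. As to this height, the blind forecast of 25.0 kcal/mol for the barrier in electronic energy above the separated molecules at ωB97M-V/def2-TZVP//B3LYP-D3(BJ)/def2-SVP in the gas phase lies 3.6 kcal/mol over the calculated value.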